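`CS(=O)(=O)[N:3]=[N+:9]=[N-:1].FC(F)[C:2]#[CH:8]`

In the azide, N3 carries the methanesulfonyl group and is joined to N9, the central nitrogen, which bears a formal positive charge; N1, at the far end, bears a formal negative charge. In the alkyne, C2 carries the difluoromethyl group and C8 carries a hydrogen atom. The reaction as drawn is `CS(=O)(=O)[N:3]=[N+:9]=[N-:1].FC(F)[C:2]#[CH:8]>>CS(=O)(=O)[n:3]1[n:9][n:1][c:2](C(F)F)[cH:8]1`. The step drawn here, read from left to right, is a 1,3-dipolar cycloaddition of an azide to an alkyne. The two ends of the azide meet the two ends of the triple bond: N3-C8 forms, and N1-C2 forms. The product as drawn holds a five-membered ring of three nitrogen atoms and two carbon atoms. The methanesulfonyl group stays on N3, the difluoromethyl group stays on C2, and the ring hydrogen stays on C8.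

How high is the saddle point between these two ends? From which starting point is that height counted, and what becomes of the number when the starting point, the level of theory or the medium is changed? Where does the step end in energy?

What follows is electronic energy at ωB97M-V/def2-TZVP on geometries from B3LYP-D3(BJ)/def2-SVP in the gas phase, with each barrier counted from the separated molecules, wherever nothing else is named. The saddle point carries a barrier of 18.3 kcal/mol at ωB97M-V/def2-TZVP//B3LYP-D3(BJ)/def2-SVP in the gas phase, in electronic energy, above the separated molecules. Two partners offer a second starting point, though: the complex that they form, which is the minimum at the reactant end of the path. The same saddle point also carries a barrier of 23.2 kcal/mol at ωB97M-V/def2-TZVP//B3LYP-D3(BJ)/def2-SVP in the gas phase, in electronic energy, above the complex of the two partners. The two starting points can be compared at the level that produced the geometries as well. Counted from the complex of the two partners the barrier in electronic energy at B3LYP-D3(BJ)/def2-SVP in the gas phase is 7.7 kcal/mol higher than counted from the separated molecules. Keep basis-set superposition in mind: with a double-zeta basis, partners that sit close use each other's basis functions, so the complex and the saddle point both come out a few kcal/mol too low relative to the separated molecules.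

The level of theory is the next thing to vary, with the structures held in place. One set of structures, the saddle point and the minima on both sides as optimised at B3LYP-D3(BJ)/def2-SVP, gives a barrier in electronic energy above the separated molecules in the gas phase of 12.5 kcal/mol at B3LYP-D3(BJ)/def2-SVP, 17.1 kcal/mol at B3LYP/6-31G(d), 15.9 kcal/mol at M06-2X/6-31G(d), 17.9 kcal/mol at ωB97X-D/6-311+G(d,p) and 18.3 kcal/mol at ωB97M-V/def2-TZVP. Each of three of these values can be measured from the level of the geometries. There, in electronic energy in the gas phase, the change from B3LYP-D3(BJ)/def2-SVP to B3LYP/6-31G(d)//B3LYP-D3(BJ)/def2-SVP raises the barrier, counted from the separated molecules, by 4.6 kcal/mol. Next, in electronic energy in the gas phase, the change from B3LYP-D3(BJ)/def2-SVP to M06-2X/6-31G(d)//B3LYP-D3(BJ)/def2-SVP raises the barrier, counted from the separated molecules, by 3.4 kcal/mol. In a third comparison, in electronic energy in the gas phase, the change from B3LYP-D3(BJ)/def2-SVP to ωB97X-D/6-311+G(d,p)//B3LYP-D3(BJ)/def2-SVP raises the barrier, counted from the separated molecules, by 5.4 kcal/mol.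

The surrounding medium comes last, with two solvents and two continuum models for each. How far does each combination move the saddle point relative to the separated molecules? Taking the first solvent, going from the gas phase to a conductor-like polarizable continuum model of acetonitrile at B3LYP-D3(BJ)/def2-SVP, in electronic energy, raises the barrier, counted from the separated molecules, by 2.5 kcal/mol, while going from the gas phase to the SMD (solvation model based on density) continuum model of acetonitrile at B3LYP-D3(BJ)/def2-SVP, in electronic energy, raises the barrier, counted from the separated molecules, by 1.2 kcal/mol. Turning to the second solvent, going from the gas phase to a conductor-like polarizable continuum model of toluene at B3LYP-D3(BJ)/def2-SVP, in electronic energy, raises the barrier, counted from the separated molecules, by 1.4 kcal/mol, while going from the gas phase to the SMD (solvation model based on density) continuum model of toluene at B3LYP-D3(BJ)/def2-SVP, in electronic energy, moves the barrier, counted from the separated molecules, by 0.0 kcal/mol: the two values count as about the same.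

What remains is the far end of the path, the ring itself. The step has a reaction energy of -63.9 kcal/mol at B3LYP-D3(BJ)/def2-SVP in the gas phase, in electronic energy, between the minima at the two ends of the path. It shows a reaction energy of -64.8 kcal/mol at ωB97M-V/def2-TZVP//B3LYP-D3(BJ)/def2-SVP in the gas phase, in electronic energy, between the minima at the two ends of the path.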